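`CC/[CH:6]=[N+:8](/C)[O-:1].N#CC[C:7]#[CH:9]>>CC[C@H:6]1[N:8](C)[O:1][CH:9]=[C:7]1CC#N`

`CC/[CH:6]=[N+:8](/C)[O-:1].FC(F)[C:7]#[CH:9]>>CC[C@@H:6]1[N:8](C)[O:1][CH:9]=[C:7]1C(F)F`

The pair shown is made of two reactions of a single class: from left to right as drawn, a 1,3-dipolar cycloaddition of a nitrone to an alkyne each time.

One group separates the two reactions: the cyanomethyl member carries a cyanomethyl group on C7, and the difluoromethyl member carries a difluoromethyl group there. The left-hand side of each reaction holds two molecules. One, common to both members, is the nitrone: C6 is double-bonded to a positively charged N8, and N8 is bonded to a negatively charged O1, with an ethyl group on C6 and a methyl group on N8. The other is a terminal alkyne, with C7 triple-bonded to C9, a hydrogen on C9 and the varied group on C7. The right-hand side of each reaction holds one uncharged molecule, a five-membered ring of C6, N8, O1, C9 and C7. This ring has two bonds that the left-hand side lacks: C6-C7 forms, and O1-C9 forms. No connection between atoms is gone, but C6-N8 drops to a single bond and C7-C9 drops to a double bond. The varied group sits directly on C7 on both sides, so it stands on an atom whose bonds change. On the right-hand side, that atom is the ring carbon joined to C6 and C9.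

The four reaction energies are computed at B3LYP-D3(BJ)/def2-SVP for the gas phase; reaction energies are ranked with their signs, the more negative being the lower, and not ranked at 1.0 kcal/mol or less apart; the four numbers rest on the structures optimised at B3LYP-D3(BJ)/def2-SVP, on which the harmonic frequencies are computed at the same level; either member's reaction energy is a difference between the separate, relaxed molecules of the two sides: right-hand side less left-hand side; the zero-point-corrected energy of a molecule is its electronic energy together with what its harmonic vibrations hold at absolute zero.

Taken in electronic energy, the reaction energy is -51.8 kcal/mol in the cyanomethyl member's case and -56.3 kcal/mol in the difluoromethyl member's; the two differ by 4.5 kcal/mol, with the difluoromethyl member the lower.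

In the zero-point-corrected energy, -47.8 kcal/mol is computed as the reaction energy of the cyanomethyl member, -52.3 kcal/mol as that of the difluoromethyl member: a difference of 4.5 kcal/mol, and the difluoromethyl member lies lower.

Subtracting the cyanomethyl member's reaction energy from the difluoromethyl member's gives the energy of a formal exchange: the difluoromethyl member's reaction forwards, the cyanomethyl member's backwards.

The cyanomethyl member's reaction energy shifts by +4.0 kcal/mol between electronic energy and the zero-point-corrected energy; the difluoromethyl member's shifts by +4.0 kcal/mol; the difference is -4.5 kcal/mol both times: unchanged to the tenth.

For this class the count runs over 301 pairs, which draw on 307 reactions: one reaction energy shifts by 4.0 kcal/mol and a pair's difference by 0.2 kcal/mol (median sizes); in eight pairs out of ten the difference changes by 0.4 kcal/mol at most; a lower member can be named in electronic energy in 193 pairs: in the zero-point-corrected energy the same member is lower in 187, the other in none, and the call is too close in 6; this pair was itself counted.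

For a pair of the class that was not counted, the difference in electronic energy serves as the estimate in the zero-point-corrected energy, to within 0.4 kcal/mol eight times out of ten; the ranking is kept in 187 of 193 ranked pairs; the 0.2 kcal/mol of a difference compares with 4.0 kcal/mol for a reaction energy on its own: at least double; what is measured is the change of the kind of energy, not the error of the harmonic treatment.

The rule holds exactly here: the difference is the same to the tenth at both settings; the ranking is the same both times: the difluoromethyl member lies lower in electronic energy and in the zero-point-corrected energy.

How often such an estimate holds was counted on some computed cases of the class; for further cases it may hold less often.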